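Look at the bonds that have to be made and broken in `C1CCC([C:9]([CH:7]=[C:6]=[O:2])=[O:3])C1.FC(F)(F)[CH:8]=[O:1]>>FC(F)(F)[C@H:8]1[O:3][C:9](C2CCCC2)=[CH:7][C:6](=[O:2])[O:1]1`: you make O3-C8 and C6-O1, and you break no bond outright. The other changes you read off the drawing are changes of bond order.

What do you start from? One molecule, `[O:2]=[C:6]=[CH:7][C:9](=[O:3])C1CCCC1`, holds a chain of four atoms, O3, C9, C7 and C6, with a cyclopentyl ring on C9. O3 is a ketone oxygen, double-bonded to C9, and C6 is the middle carbon of a ketene end, double-bonded to C7 on one side and to O2 on the other. The other molecule, `[O:1]=[CH:8]C(F)(F)F`, is trifluoroacetaldehyde: C8 carries one hydrogen and the trifluoromethyl group, and it is double-bonded to O1.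

Which atom goes to which? O3 of the ketone binds to the aldehyde carbon C8, and the aldehyde oxygen O1 binds to the ketene carbon C6. So each end of the four-atom chain picks up one end of the aldehyde's carbonyl group. Now walk the double bonds round. C8-O1 drops to a single bond, O3-C9 drops to a single bond, and C7-C6 drops to a single bond. C9-C7 rises to a double bond.

What do you get? The product `[O:2]=[C:6]1[CH:7]=[C:9](C2CCCC2)[O:3][C@H:8](C(F)(F)F)[O:1]1` holds a six-membered ring, running from C8 through O3, C9, C7, C6 and O1 and back to C8. The ring's carbon-carbon double bond is C9-C7, C6 carries O2 as a carbonyl oxygen, and the cyclopentyl ring stays on C9. C8, with its hydrogen, its trifluoromethyl group, O1 and O3, is now a stereocentre.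

How high is the barrier to this ring closure? Energies are electronic, at B3LYP-D3(BJ)/def2-SVP; the barrier is counted from the complex of the two partners; each number in a solvent rests on single points at the gas-phase geometries and is set against the gas phase; 0.5 kcal/mol or less counts as about the same. For this step the calculation gives a barrier of 6.2 kcal/mol in the gas phase. With the conductor-like model, acetonitrile raises the barrier by 0.4 kcal/mol; toluene raises it by 0.2 kcal/mol: both count as about the same as in the gas phase. With SMD, acetonitrile leaves the barrier unchanged to the tenth of a kcal/mol; toluene leaves it unchanged to the tenth of a kcal/mol: both count as about the same as in the gas phase. For each solvent the two continuum models, the conductor-like one and SMD, give barriers within 0.5 kcal/mol of each other. Charges are IAO charges. The labelled atoms are O3 and C9 of the ketone, C7, C6 and O2 of the ketene end, and C8 and O1 of the aldehyde: at them O3-C8 and C6-O1 form, and C9-C7, O3-C9, C7-C6 and C8-O1 change their bond order. At the transition state the labelled atoms bear about as much charge, signs aside, as at the reactant end of the path. Of every 100 steps computed alike whose labelled atoms bear about as much charge, signs aside, at the transition state, acetonitrile in the conductor-like model lowers the barrier in 46, leaves it about the same in 36 and raises it in 18: this step is one of the 36 with about the same barrier; in SMD acetonitrile leaves this step's barrier about the same.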